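`C[SiH:4](C)[CH2:6]/[CH:2]=[CH:1]/c1ccccn1>>C[SiH:4](C)[C@@H:1](c1ccccn1)[CH:2]=[CH2:6]`

`CC(C)C/[CH:1]=[CH:2]/[CH2:6][SiH:4](C)C>>CC(C)C[C@H:1]([CH:2]=[CH2:6])[SiH:4](C)C`

The pair shown is made of two reactions of a single class: from left to right as drawn, a 1,3-silyl shift of an allylsilane each time.

The one change between the two left-hand structures is the group on C1: a 2-pyridyl ring in the 2-pyridyl member, an isobutyl chain in the isobutyl member. The ring is bonded through the carbon next to its nitrogen, the chain through its methylene carbon. On the left-hand side of each reaction, Si4 is bonded to the methylene carbon C6, C6 is bonded to C2, and C2 is doubly bonded to C1. The right-hand side is an isomer of that: Si4 is bonded to C1, and C2 and C6 form a terminal vinyl group. For both members, the right-hand side has the new Si4-C1 bond, and the Si4-C6 bond is lost. C6-C2 rises to a double bond, and C2-C1 drops to a single bond. The varied group is directly on C1 on both sides, so it is on an atom whose bonds change. On the left, C1 is the alkene carbon remote from C6, with the group and one hydrogen on it. On the right, C1 also carries Si4 and is singly bonded to the vinyl carbon C2.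

A reaction energy is, for both members, the difference between the reactant and the product, each at its lowest located minimum, left-hand side subtracted from right-hand side; reaction energies are ranked with their signs, the more negative being the lower, and not ranked at 1.0 kcal/mol or less apart; the same structures, optimised at B3LYP-D3(BJ)/def2-SVP, are used for both kinds of energy, and the harmonic frequencies come from that level; neither the level nor the medium changes: each number is a reaction energy at B3LYP-D3(BJ)/def2-SVP in the gas phase; the zero-point-corrected energy of a molecule is its electronic energy together with what its harmonic vibrations hold at absolute zero. For the reaction energy in electronic energy the calculation returns 4.6 kcal/mol for the 2-pyridyl member and 3.2 kcal/mol for the isobutyl member; the isobutyl member's reaction energy is the lower of the two, by 1.4 kcal/mol. In the zero-point-corrected energy the reaction energy of the 2-pyridyl member is 4.5 kcal/mol and that of the isobutyl member 3.4 kcal/mol, so that the isobutyl member lies 1.1 kcal/mol lower. The difference, the isobutyl member's reaction energy less the 2-pyridyl member's, is what a formal exchange would cost or give: the isobutyl member's reaction forwards together with the 2-pyridyl member's backwards. As the kind of energy changes, the 2-pyridyl member's reaction energy shifts by -0.1 kcal/mol, the isobutyl member's by +0.2 kcal/mol; the difference between the two changes by 0.3 kcal/mol, from -1.4 kcal/mol to -1.1 kcal/mol. For 241 pairs from 183 reactions of the class, this change of the kind of energy shifts a reaction energy by 0.2 kcal/mol and the difference within a pair by 0.2 kcal/mol, median sizes; in eight pairs out of ten the difference changes by at most 0.3 kcal/mol; for the 133 pairs that can be ranked in electronic energy, the ranking in the zero-point-corrected energy is the same in 120, reversed in none and too close to call in 13; this pair was itself counted. Looking ahead to the next pair of this class, no correction is applied: the difference in electronic energy is taken over in the zero-point-corrected energy, and eight times out of ten that misses by 0.3 kcal/mol or less; the lower member stays the lower in 120 of 133 pairs that can be ranked; here the difference is no steadier than a single reaction energy, whose median shift is 0.2 kcal/mol against 0.2 kcal/mol; what is measured is the change of the kind of energy, not the error of the harmonic treatment. This pair's own difference changes by 0.3 kcal/mol between the two settings, within the rule's 0.3 kcal/mol; and the isobutyl member keeps the lower reaction energy from electronic energy to the zero-point-corrected energy.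

How often such an estimate holds was counted on some computed cases of the class; for further cases it may hold less often.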